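Question: for the step `[CH2:5]=[CH:1][CH:3]=[CH2:4].C[C:9](C)=[CH:8]C=O>>C[C:9]1(C)[CH2:5][CH:1]=[CH:3][CH2:4][C@@H:8]1C=O`, how high is the barrier, how long are the two forming bonds at the transition state, and how far has the step come there?

On sight of these structures, the forecaster reasoned that the formyl group on C8 would withdraw electron density and polarize the carbon-carbon double bond beside it, but mistook C8 for the more electrophilic end, which in an enal is the β carbon, here C9. As drawn, from left to right, this step is a Diels-Alder reaction. Partner A is `[CH2:5]=[CH:1][CH:3]=[CH2:4]`, which bears C1, C3, C4 and C5, and partner B is `C[C:9](C)=[CH:8]C=O`, which bears C8 and C9. In the drawing, C5 and C4 are the two ends of partner A, C9 carries two methyl groups and C8 carries the formyl group. C5-C9 and C4-C8 are the two bonds that form, and the product has a ring of six atoms. C1-C3 rises to a double bond. C5-C1 drops to a single bond, C3-C4 drops to a single bond and C9-C8 drops to a single bond.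

The forecaster reasoned that the two methyl groups on C9 would hinder approach to that carbon. Following its mistake about C8, it wrongly judged that C9 would be the less electrophilic end. The forecaster concluded that C4-C8 should be the shorter and more advanced bond at the transition state, while C5-C9 should be considerably longer. It expected the two methyl groups to raise the barrier more than anything else, since a fully substituted carbon should be a poor terminus. The transition state was expected to be early, with long forming bonds.

Now to the calculated path. Along the path the bonds change in one stage. Take the bond to the carbon that bears the two methyl groups. The optimised structure has C5-C9 at 2.09 Å at the transition state. The forecast of 2.65 Å for C5-C9 came out 0.56 Å too long. Turning to the bond at the carbon that bears the formyl group, the saddle point shows C4-C8 at 2.45 Å. The forecast of 2.12 Å for C4-C8 came out 0.33 Å too short. The ring closes with C5-C9 at 1.57 Å at the product end of the path and C4-C8 at 1.54 Å.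

How far have the bonds come at the saddle point? The bond orders are of Wiberg's kind, in the IAO basis and the charges are IAO charges, at B3LYP-D3(BJ)/def2-SVP. The structure carries C5-C9 with a bond order of 0.44 at the transition state and C4-C8 with a bond order of 0.28. Within partner A it has C1-C3 with a bond order of 1.37, C5-C1 with a bond order of 1.44 and C3-C4 with a bond order of 1.55. In partner B it has C9-C8 with a bond order of 1.35. Measured along the path, C5-C9 stands at 46% of its change in bond order, and C4-C8 stands at 28% of its change in bond order. At the transition state, C4-C8 is less advanced than C5-C9. The two forming bonds have made 37% of their change in bond order on average at the transition state. The blind forecast that the transition state would be early holds: the transition state is early.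

What remains is the energy. Unless something else is named, barriers are counted from the separated molecules and given in electronic energy with zero-point energy, in the gas phase, at ωB97M-V/def2-TZVP//B3LYP-D3(BJ)/def2-SVP. Between the two ends of the path the calculation places a reaction energy of -37.2 kcal/mol at ωB97M-V/def2-TZVP//B3LYP-D3(BJ)/def2-SVP in the gas phase, in electronic energy with zero-point energy, between the separate, relaxed molecules of the two sides. The frontier orbitals of the two partners are the next thing to read. The gap from the HOMO of partner B to the LUMO of partner A at B3LYP-D3(BJ)/def2-SVP, 5.8 eV, is larger than the gap from the HOMO of partner A to the LUMO of partner B at B3LYP-D3(BJ)/def2-SVP, 4.8 eV. Each partner then pays to reach its shape at the saddle point. The electronic distortion energy of partner A at B3LYP-D3(BJ)/def2-SVP in the gas phase, 20.2 kcal/mol, is larger than that of partner B, 16.0 kcal/mol. That cost stands beside the interaction between the distorted partners. The 20.2 kcal/mol of electronic energy to distort partner A, the 16.0 kcal/mol of electronic energy to distort partner B and the electronic interaction energy of -20.1 kcal/mol between them add up to the barrier of 16.1 kcal/mol in electronic energy above the separated molecules at B3LYP-D3(BJ)/def2-SVP in the gas phase. The barrier asked for in the question is a barrier of 23.9 kcal/mol at ωB97M-V/def2-TZVP//B3LYP-D3(BJ)/def2-SVP in the gas phase, in electronic energy with zero-point energy, above the separated molecules. The blind forecast of 23.0 kcal/mol for the barrier in electronic energy with zero-point energy above the separated molecules at ωB97M-V/def2-TZVP//B3LYP-D3(BJ)/def2-SVP in the gas phase came out 0.9 kcal/mol too low, which counts as a hit.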